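`COC(=O)[C:4]1=[C:8](C(F)(F)F)[N:1](C)[C:2](=[O:10])[C:5]1=O>>COC(=O)[C:4](/[C:8](C(F)(F)F)=[N:1]/C)=[C:5]=O.[C-:2]#[O+:10]`

`COC(=O)[C:4]1=[C:8](c2cccc(Cl)c2)[N:1](C)[C:2](=[O:10])[C:5]1=[O:7]>>COC(=O)[C:4](/[C:8](c1cccc(Cl)c1)=[N:1]/C)=[C:5]=[O:7].[C-:2]#[O+:10]`

The two reactions drawn here belong to one class: read from left to right, each is a loss of carbon monoxide from a pyrrole-2,3-dione to an imidoylketene.

The one change between the two structures is the group on C8: a trifluoromethyl group in the trifluoromethyl member, a 3-chlorophenyl group in the 3-chlorophenyl member. Everything else in the drawings is shared, so these notes cover both at once. Each reactant is built on a five-membered ring of one nitrogen and four carbons. Going round it: N1 carries a methyl group; C2, bonded to N1, is a carbonyl carbon with O10; C5, the neighbouring ring carbon, is a carbonyl carbon too; C4 carries the methyl ester and has a double bond to C8, the atom between C4 and N1.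

Two bonds break, the same two in both members: N1-C2 and C2-C5. The ring opens on both sides of C2, and C2 leaves with O10 as carbon monoxide. In the remaining chain, N1-C8 rises to a double bond, C4-C8 drops to a single bond, and C5-C4 rises to a double bond; in the carbon monoxide, C2-O10 rises to a triple bond. C8 holds neither breaking bond: the changed group sits on an atom next to N1, one end of N1-C2, and that atom's own bonds to N1 and C4 are among those that change order. The products are carbon monoxide and an open-chain imidoylketene, with C5 and its oxygen as the ketene end on C4; the group on C8 and the methyl group on N1 stay in place.

No structure is optimised anew in the solvent model: the geometries are the gas-phase ones; the two barriers have the same kind of zero: the reactant at its lowest located minimum; the barriers are given in electronic energy, all of them at B3LYP-D3(BJ)/def2-SVP; two barriers that lie 1.0 kcal/mol or less apart count as too close to call.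

The trifluoromethyl member's barrier stands at 43.3 kcal/mol and the 3-chlorophenyl member's at 45.4 kcal/mol in the gas phase; the gap is 2.1 kcal/mol, and the lower barrier is the trifluoromethyl member's.

In a conductor-like polarizable continuum model of acetonitrile, the trifluoromethyl member has a barrier of 47.0 kcal/mol and the 3-chlorophenyl member one of 50.9 kcal/mol: the trifluoromethyl member has the lower barrier, by 3.9 kcal/mol.

Set against the gas phase, the conductor-like model of acetonitrile moves the trifluoromethyl member's barrier by +3.7 kcal/mol and the 3-chlorophenyl member's by +5.5 kcal/mol: the gap (the 3-chlorophenyl member's barrier less the trifluoromethyl member's) goes from +2.1 kcal/mol to +3.9 kcal/mol and so moves by 1.8 kcal/mol.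

Across 202 counted pairs of 139 reactions in this class, by size, the median move is 5.0 kcal/mol for a barrier and 0.7 kcal/mol for a gap, and eight gaps of ten move by 1.6 kcal/mol or less; of the 139 pairs whose gap is called in the gas phase, the order in the conductor-like model of acetonitrile is the same in 125, the reverse in none and too close to call in 14; this pair is among those counted.

When a further pair of the class is taken up, the estimate of the gap in the conductor-like model of acetonitrile is the gap in the gas phase, to within 1.6 kcal/mol in eight cases of ten; a single barrier is another matter: its median move, 5.0 kcal/mol, is at least twice the gap's, 0.7 kcal/mol; none of these numbers says how accurate the continuum model is.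

Worked on this pair: a move of 1.8 kcal/mol, beyond the allowance of 1.6 kcal/mol; the order of the two holds, with the trifluoromethyl member the lower in the gas phase as in the conductor-like model of acetonitrile.

How often such an estimate holds was counted on some computed cases of the class; for further cases it may hold less often.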